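Start with what the drawing shows, `O=[C:9]=[C:4](F)F.CC[C:1]#[C:7]OC(C)=O>>CC[C:1]1=[C:7](OC(C)=O)[C:4](F)(F)[C:9]1=O`: C4 carries two fluorine atoms and is joined to C9, C9 carries the oxygen, C1 carries an ethyl group and C7 an acetoxy group. Two new bonds are drawn, C4-C7 and C9-C1. C4-C9 drops to a single bond, and C1-C7 is drawn triple on the left and double on the right. The product as drawn holds a four-membered ring.

The step drawn here, read from left to right, is a [2+2] cycloaddition of a ketene with an alkyne to a cyclobutenone.

A sceptic stops at the word barrier. What has to be known before anyone quotes one number for this saddle point? Which kind of energy is meant, and counted from which zero? How far does the figure move when the kind of energy changes, and does the standard state move it again?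

The level is ωB97M-V/def2-TZVP//B3LYP-D3(BJ)/def2-SVP in the gas phase, the energies are given in electronic energy and a barrier is counted from the separated molecules, unless something else is named. Under that convention the bare climb comes out as a 4.1 kcal/mol barrier in electronic energy above the separated molecules at ωB97M-V/def2-TZVP//B3LYP-D3(BJ)/def2-SVP in the gas phase.

What happens once zero-point energy enters? The step then carries a 4.4 kcal/mol barrier in electronic energy with zero-point energy above the separated molecules at ωB97M-V/def2-TZVP//B3LYP-D3(BJ)/def2-SVP in the gas phase. The barrier, counted from the separated molecules, moves by 0.3 kcal/mol when electronic energy with zero-point energy takes the place of electronic energy at B3LYP-D3(BJ)/def2-SVP in the gas phase: the two values count as about the same.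

And enthalpy? The same saddle point has a 4.2 kcal/mol barrier in enthalpy above the separated molecules at ωB97M-V/def2-TZVP//B3LYP-D3(BJ)/def2-SVP in the gas phase. The barrier, counted from the separated molecules, moves by 0.1 kcal/mol when enthalpy takes the place of electronic energy at B3LYP-D3(BJ)/def2-SVP in the gas phase: the two values count as about the same.

Free energy is the next thing to ask about, and it cannot be quoted until its treatment and reference are named. The calculation places the step at a 17.1 kcal/mol barrier in free energy (harmonic, 1 atm) above the separated molecules at ωB97M-V/def2-TZVP//B3LYP-D3(BJ)/def2-SVP in the gas phase. The barrier, counted from the separated molecules, rises by 13.0 kcal/mol when free energy (harmonic, 1 atm) takes the place of electronic energy at B3LYP-D3(BJ)/def2-SVP in the gas phase.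

What do the low modes do to that figure? Treated after Grimme, they give a 17.7 kcal/mol barrier in free energy (low modes after Grimme, 1 atm) above the separated molecules at ωB97M-V/def2-TZVP//B3LYP-D3(BJ)/def2-SVP in the gas phase. The barrier, counted from the separated molecules, rises by 13.6 kcal/mol when free energy (low modes after Grimme, 1 atm) takes the place of electronic energy at B3LYP-D3(BJ)/def2-SVP in the gas phase.

One choice remains open. A standard state fixes the reference concentration or pressure to which the free energy of each dissolved species is referred. Does that reference matter for this step? The harmonic treatment now gives a 15.2 kcal/mol barrier in free energy (harmonic, 1 M) above the separated molecules at ωB97M-V/def2-TZVP//B3LYP-D3(BJ)/def2-SVP in the gas phase. The barrier, counted from the separated molecules, rises by 11.1 kcal/mol when free energy (harmonic, 1 M) takes the place of electronic energy at B3LYP-D3(BJ)/def2-SVP in the gas phase. With the low modes after Grimme, the step has a 15.8 kcal/mol barrier in free energy (low modes after Grimme, 1 M) above the separated molecules at ωB97M-V/def2-TZVP//B3LYP-D3(BJ)/def2-SVP in the gas phase. The barrier, counted from the separated molecules, rises by 11.7 kcal/mol when free energy (low modes after Grimme, 1 M) takes the place of electronic energy at B3LYP-D3(BJ)/def2-SVP in the gas phase.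

Where does the path lead beyond the saddle point? The step has a -76.7 kcal/mol reaction energy in electronic energy between the minima at the two ends of the path at B3LYP-D3(BJ)/def2-SVP in the gas phase. The step shows a -80.2 kcal/mol reaction energy in electronic energy between the minima at the two ends of the path at ωB97M-V/def2-TZVP//B3LYP-D3(BJ)/def2-SVP in the gas phase.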